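`CCC(=O)[C:10]1=[C:2](C(F)(F)F)[O:3][C:6](=[O:1])[C:5]1=[O:9]`

One change only: the group on C10 is propanoyl in one member and ethyl in the other. The propanoyl reaction as drawn is `CCC(=O)[C:10]1=[C:2](C(F)(F)F)[O:3][C:6](=[O:1])[C:5]1=[O:9]>>CCC(=O)[C:10]([C:2](C(F)(F)F)=[O:3])=[C:5]=[O:9].[C-:6]#[O+:1]`, and the ethyl reactant is `CC[C:10]1=[C:2](C(F)(F)F)[O:3][C:6](=[O:1])[C:5]1=[O:9]`. Reading the drawing: the reactant is a five-membered ring, it opens at O3-C6 and at C6-C5, and C6 leaves with O1 as carbon monoxide, `[C-]#[O+]`. Those are the two bonds that break. In the open chain that stays behind, O3-C2 rises to a double bond, C10-C2 drops to a single bond, and C5-C10 rises to a double bond.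

Where does the change sit relative to all this? C10 stands on neither breaking bond. It is bonded to C5, one end of C6-C5, and to C2, and the varied group hangs directly on it.

Open questions for later me: how high is the barrier in each member? Which breaking bond has come further at each saddle point? Where does each step end?

Barrier, then. What follows is electronic energy at ωB97M-V/def2-TZVP on geometries from B3LYP-D3(BJ)/def2-SVP in the gas phase wherever nothing else is named, with each barrier counted from the reactant at its lowest located minimum. For the pair, from the ethyl member to the propanoyl member the barrier in electronic energy above the reactant at its lowest located minimum at ωB97M-V/def2-TZVP//B3LYP-D3(BJ)/def2-SVP in the gas phase goes down by 2.9 kcal/mol, from 28.5 kcal/mol to 25.6 kcal/mol.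

Now the two transition states. By bond order is meant the Wiberg bond order in the IAO basis, by charge the IAO charge, at B3LYP-D3(BJ)/def2-SVP. C5 is the neighbour of C10, so C6-C5 is the bond to ask about, with O3-C6 as its partner. How do the two stand in the propanoyl member? O3-C6 is further along than C6-C5 at the transition state of the propanoyl member. The same question for the other member: O3-C6 is further along than C6-C5 at the transition state of the ethyl member.

Distances and charges around C6, set side by side: the two members are about the same in the O3-C6 distance, the C6-C5 distance, the charge on C6 and the charge on C5, all at the transition state.

What about O3, the other end of the breaking O3-C6? The charge on O3 at the transition state of the ethyl member, -0.39 e, is more negative than that at the transition state of the propanoyl member, -0.36 e.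

How far along the path does each saddle point sit? The transition state is late in both members.

And the end of the step, with the open chain and carbon monoxide apart? The reaction energy in electronic energy between the separate, relaxed molecules of the two sides at ωB97M-V/def2-TZVP//B3LYP-D3(BJ)/def2-SVP in the gas phase for the propanoyl member, 4.6 kcal/mol, is lower than that for the ethyl member, 11.7 kcal/mol.

Back to the pair of barriers once more: the barrier in electronic energy above the reactant at its lowest located minimum at B3LYP-D3(BJ)/def2-SVP in the gas phase for the propanoyl member, 26.4 kcal/mol, is lower than that for the ethyl member, 28.4 kcal/mol.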